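`[CH3:3][OH:4].C/[N:2]=[CH:7]/C1OCCO1>>[CH2:3]=[O:4].C[NH:2][CH2:7]C1OCCO1`

`[CH3:3][OH:4].COC(=O)c1ccc(/[CH:7]=[N:2]/C)cc1>>[CH2:3]=[O:4].COC(=O)c1ccc([CH2:7][NH:2]C)cc1`

One class holds both reactions shown: taken from left to right as drawn, either one is an uncatalysed transfer of two hydrogens from an alcohol to an imine.

Both members share methanol as the alcohol and a methyl group on N2. The left-hand side of each reaction holds methanol, with C3 bonded to O4, and an imine, with a double bond between C7 and N2. The right-hand side of each holds formaldehyde and a secondary amine. Two bonds are present on the right-hand side that are absent on the left: H3-C7 forms on carbon, and H4-N2 forms on nitrogen. Two bonds of the left-hand side are gone: H3-C3 breaks, and O4-H4 breaks. Between the same atoms, C3-O4 rises to a double bond and C7-N2 drops to a single bond.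

The one group changed is the group on C7. In the 1,3-dioxolan-2-yl member it is a five-membered ring with two oxygens, and the ring carbon between those oxygens is bonded to C7. In the 4-(methoxycarbonyl)phenyl member it is a six-membered carbon ring bonded to C7, with the ester group on the ring carbon opposite. On both sides of each reaction the group stands on C7, itself an atom whose bonds change: on the left, C7 is the doubly bonded imine carbon; on the right, it carries H3 and a single bond to N2. The ester group lies further off, across the ring from C7.

Lower means further towards the negative; at 1.0 kcal/mol or less apart, two reaction energies are too close to call; one definition serves both members: right-hand side less left-hand side, taken between the separate, relaxed molecules of the two sides; reactants and products keep the structures optimised at B3LYP-D3(BJ)/def2-SVP, where their harmonic frequencies are computed as well; only the kind of energy changes; level and medium stay B3LYP-D3(BJ)/def2-SVP and the gas phase; in the free energies the temperature is 298.15 K and each molecule is an ideal gas at 1 atm.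

In electronic energy the reaction energy of the 1,3-dioxolan-2-yl member is -5.0 kcal/mol and that of the 4-(methoxycarbonyl)phenyl member 2.6 kcal/mol; the 1,3-dioxolan-2-yl member's reaction energy is the lower of the two, by 7.6 kcal/mol.

In free energy, -3.0 kcal/mol is computed as the reaction energy of the 1,3-dioxolan-2-yl member, 3.0 kcal/mol as that of the 4-(methoxycarbonyl)phenyl member; the two differ by 6.0 kcal/mol, with the 1,3-dioxolan-2-yl member the lower.

The difference, the 4-(methoxycarbonyl)phenyl member's reaction energy less the 1,3-dioxolan-2-yl member's, is itself a reaction energy: that of a formal exchange, the 4-(methoxycarbonyl)phenyl member's reaction run forwards and the 1,3-dioxolan-2-yl member's run backwards.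

On going from electronic energy to free energy the reaction energy of the 1,3-dioxolan-2-yl member shifts by +2.0 kcal/mol, the one of the 4-(methoxycarbonyl)phenyl member by +0.4 kcal/mol; with its sign, the difference is +7.6 kcal/mol before and +6.0 kcal/mol after the change, 1.6 kcal/mol apart.

The count for this class covers 133 pairs built from 123 reactions: the median shift of a reaction energy is 0.5 kcal/mol in size, the median change of a difference 0.3 kcal/mol; eight in ten differences change by 0.8 kcal/mol or less; a lower member is named in electronic energy in 91 pairs; in free energy that member stays lower in 87, gives way in none, and the call is too close in 4; this pair is part of that count.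

On a further pair from this class, take the difference as it stands in electronic energy and use that value in free energy: eight pairs out of ten stay within 0.8 kcal/mol; of the 91 ranked pairs the ranking survives in 87; the 0.3 kcal/mol of a difference compares with 0.5 kcal/mol for a reaction energy on its own: larger, though not double; the 0.8 kcal/mol reflects how the differences scatter, not how accurate the harmonic treatment is.

Held against that rule, this pair's difference changes by 1.6 kcal/mol, outside the rule's 0.8 kcal/mol; in electronic energy as in free energy, the lower reaction energy belongs to the 1,3-dioxolan-2-yl member.

How often such an estimate holds was counted on some computed cases of the class; for further cases it may hold less often.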